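Student: In `[H]/[N:5]=[C:7](/[C-:6]=[NH2+:1])[CH:9]=C>>C=[CH:9][NH:5][C:7]#[C:6][NH2:1]`, how does the vinyl group get from carbon to nitrogen, and what does that move cost?

Tutor: Begin with the bonds that have to be made and broken. N5-C9 forms, and C9-C7 breaks. Those are the only two connections that differ in the list of neighbours. Look at the reactant, `[H]/[N:5]=[C:7](/[C-:6]=[NH2+:1])[CH:9]=C`. C7 sits at the centre: it is doubly bonded to the imine nitrogen N5, it carries the vinyl group through C9, and it is joined to C6, the carbon drawn with a negative charge, which in turn is doubly bonded to the positively charged N1. Now look at the product, `C=[CH:9][NH:5][C:7]#[C:6][NH2:1]`. The vinyl carbon C9 hangs on N5, and C7 keeps just two neighbours, N5 and C6.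

The migrating carbon C9 moves from C7 to the atom next door, so N5, C7 and C9 make up a three-membered ring at the transition state. The rest of the chain is redrawn as well. N5-C7 drops to a single bond, C7-C6 goes from a single bond as drawn to a triple bond, and N1-C6 drops to a single bond, which leaves a plain amino group on N1. Part of this redrawing lies outside the small ring.

That leaves three open questions. Do the making and the breaking at C9 go hand in hand, or one after the other? Where along the path does the top lie? And how high is it?

Two conventions are needed for the walk along the path. For the energies, barriers are counted from the minimum at the reactant end of the path; unless something else is named they are given in electronic energy, in the gas phase, at B3LYP-D3(BJ)/def2-SVP. For the bonds, bond orders are Wiberg bond orders in the IAO basis and charges are IAO charges.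

Start on the reactant side of the path and keep your eye on C9, which has C7 as its old partner and N5 as its new one. How close is it to each, and what has been paid? In the calculation, 24% into the stretch of the path in which the bonds change, the electronic energy at B3LYP-D3(BJ)/def2-SVP in the gas phase stands at 59.3 kcal/mol above the minimum at the reactant end of the path; N5-C9 is 1.89 Å long (bond order 0.40), C9-C7 is 1.51 Å long (0.86).

Where is the summit relative to that point? The computed path shows that the transition state comes at 33% of the stretch of the path in which the bonds change.

Now move on toward the product end and put the same question to the same two distances around C9. There, 76% into the stretch of the path in which the bonds change, the electronic energy at B3LYP-D3(BJ)/def2-SVP in the gas phase stands at 41.3 kcal/mol above the minimum at the reactant end of the path; N5-C9 is 1.47 Å long (bond order 0.96), C9-C7 is 1.95 Å long (0.15).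

Set the two snapshots side by side yourself, bond by bond. Which of the two connections at C9 changes its bond order first? On the sequence, along the path C9-C7 lags behind N5-C9.

Finally the height. The summit of this path corresponds to a 61.6 kcal/mol barrier in electronic energy above the minimum at the reactant end of the path at B3LYP-D3(BJ)/def2-SVP in the gas phase. Single-point energies on the same geometries yield a 67.8 kcal/mol barrier in electronic energy above the minimum at the reactant end of the path at ωB97M-V/def2-TZVP//B3LYP-D3(BJ)/def2-SVP in the gas phase.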